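Which groups stand at the reacting atoms of this step? The reaction as drawn is `CC[C:6](=[O:1])/[CH:4]=[C:3](/C)[O:8][C:7](=O)c1ccccc1F>>CC/[C:6]([O:1][C:7](=O)c1ccccc1F)=[CH:4]/[C:3](C)=[O:8]`. On the left, C6 carries an ethyl group and a doubly bound oxygen, O1, and it is joined to C4, a carbon that bears one hydrogen. C4 is doubly bound to C3, and C3 carries a methyl group and the oxygen O8. O8 links on to C7, the carbonyl carbon of an acyl group. C7 bears its own carbonyl oxygen, which has no label, and an aryl ring with a fluorine on the ring position next to the point of attachment.

What are the two molecules, then? The reactant has a ketone at C6 and an enol ester at C3, the ester being that of an ortho-fluorobenzoic acid. The product has the ketone at C3 and the enol ester at C6. The two ends of the chain differ, with ethyl on C6 and methyl on C3, and this makes reactant and product two different isomers. Neither of them carries a formal charge.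

The step drawn here, read from left to right, is a 1,5-shift of an acyl group between the two oxygens of an enol ester of a 1,3-dicarbonyl compound.

Which bonds does the acyl group change? O1-C7 forms and O8-C7 breaks. C7 keeps its carbonyl oxygen and its aryl ring throughout, and these two bonds are the only ones made or lost outright.

What happens along the chain between the two oxygens? Every bond of it changes its order. O1-C6 drops to a single bond. C6-C4 rises to a double bond. C4-C3 drops to a single bond. C3-O8 rises to a double bond. The carbon-carbon double bond of the reactant thus stands one position along in the product, and the ketone has changed ends.

What stays as it was? The ethyl group stays on C6, the methyl group stays on C3, and the hydrogen stays on C4. The chain O1, C6, C4, C3, O8 has five atoms, and its two ends are the oxygens between which C7 passes.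

Energies are electronic, at B3LYP-D3(BJ)/def2-SVP in the gas phase, counted from the minimum at the reactant end of the path; how far a bond has come means the share made of its change in Wiberg bond order between the path's two ends. 12.9 kcal/mol is the barrier, +0.5 kcal/mol the reaction energy. The saddle point in numbers: O1-C7 1.68 Å (bond order 0.52) and O8-C7 1.68 Å (bond order 0.53). At the saddle point the two forming and breaking bonds have come 50% of their way on the mean; its class, 73 steps computed alike, has a median of 50%, with eight of ten from 49% to 51%: this step lies at that median. Halved at the median of their reaction energies, +0.3 kcal/mol, these steps show a median of 50% at the saddle points of the half with the lower reaction energies and of 51% in the other half: within a point of each other: in this class the two halves do not part; this step is of the half with the higher reaction energies. Three classes, computed alike and ordered by their median reaction energies, each with that median and, behind it, the median of how far the bonds have come at its saddle points: 233 steps of the kind a 1,3-dipolar cycloaddition of a diazo compound to an alkyne: -44.0 kcal/mol, 27%; 32 steps of the kind a cycloreversion of a primary ozonide to a carbonyl oxide and a carbonyl compound: -10.1 kcal/mol, 54%; this step's own class, 73 steps: +0.3 kcal/mol, 50%. Eight of ten or more of the steps of this step's class keep within one point of its median; allow for as much on a next step of the class.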